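One bond has to be made and two have to be broken in `CC(C)[S@@:5](=[O:3])[S:9][CH2:6]c1cccc(Cl)c1>>CC(C)[S:5][OH:3].Clc1cccc([CH:6]=[S:9])c1`: H6-O3 forms, and H6-C6 and S9-S5 break. In the reactant, S5 carries an isopropyl group, the oxygen O3 and the sulfur S9. S9 is bonded to C6, a methylene carbon that holds H6 and a benzene ring with chlorine in the meta position. The products are `CC(C)[S:5][OH:3]`, in which S5 keeps the isopropyl group and O3 carries the former H6, and `[S:9]=[CH:6]c1cccc(Cl)c1`, in which C6 and S9 stay joined. C6-S9 rises to a double bond, and S5-O3 drops to a single bond. Hydrogen H6 moves from C6 to O3 across a ring of five atoms, H6, O3, S5, S9 and C6, the shape that the reacting atoms take at the transition state.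

As drawn, from left to right, this step is a syn elimination of a thiosulfinate over five centres, giving a thiocarbonyl compound and a sulfenic acid.

Three matters stay open from the drawing alone: the height of the barrier, the place of the transition state on the path, and the order in which C6 releases H6 and O3 takes it up. Here the level is B3LYP-D3(BJ)/def2-SVP in the gas phase, energies are told in electronic energy and a barrier is measured from the minimum at the reactant end of the path, save where something else is named. Charges are IAO charges and bond orders are Wiberg bond orders in the IAO basis.

The atom to watch along the path is H6, bonded to C6 in the reactant and to O3 in the sulfenic acid, with S9-S5 read beside it. 25% into the stretch of the path in which the bonds change, the electronic energy at B3LYP-D3(BJ)/def2-SVP in the gas phase stands at 7.1 kcal/mol above the minimum at the reactant end of the path; H6-O3 is 1.68 Å long (bond order 0.12), H6-C6 is 1.13 Å long (0.80), S9-S5 is 2.45 Å long (0.63).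

Where does the transition state lie? The transition state is reached at 49% of the stretch of the path in which the bonds change. The calculation gives a 14.3 kcal/mol barrier in electronic energy above the minimum at the reactant end of the path at B3LYP-D3(BJ)/def2-SVP in the gas phase. Beside that barrier stands a 24.2 kcal/mol barrier in electronic energy above the minimum at the reactant end of the path at ωB97M-V/def2-TZVP//B3LYP-D3(BJ)/def2-SVP in the gas phase.

How far have the three forming and breaking bonds come at the transition state? The three forming and breaking bonds have made 52% of their change in bond order at the transition state, on average: by that measure (under 40% early, over 60% late) it is central; where it lies on the way, in per cent of the stretch, is another measure.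

Does H6 leave C6 and reach O3 one after the other, or do the two bonds change as a pair? Along the path H6-C6 and H6-O3 change together.

At what point has S9-S5 made half of its change? S9-S5 has made half of its change by 50% of the stretch of the path in which the bonds change. The path has a single stage.

The bonds to read once again are H6-O3, H6-C6 and S9-S5. 99% into the stretch of the path in which the bonds change, the electronic energy at B3LYP-D3(BJ)/def2-SVP in the gas phase stands at 5.8 kcal/mol above the minimum at the reactant end of the path; H6-O3 is 0.99 Å long (bond order 0.79), H6-C6 is 1.97 Å long (0.07), S9-S5 is 2.82 Å long (0.18). For the whole step the calculation arrives at a reaction energy that comes to 4.6 kcal/mol in electronic energy between the minima at the two ends of the path at B3LYP-D3(BJ)/def2-SVP in the gas phase. A basis as small as def2-SVP describes oxidised sulfur poorly. With the geometries unchanged, a better level, ωB97M-V/def2-TZVP, gives this step a reaction energy of +14.9 kcal/mol.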